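Could you take me through this step, `C=[C:1]([N:8]=[C:5](C)C)[C:2](C)=O>>C=[C:1]=[N:8][C:5](C)(C)[C:2](C)=O`, and tell me how far its barrier depends on the kind of calculation?

Let us begin with what sits on the atoms that react. C1 carries a terminal methylene group through a double bond, and it has two further neighbours: the nitrogen N8 and the carbonyl carbon C2. C2 belongs to an acetyl group, so it bears a methyl group and the carbonyl oxygen. N8 is an imine nitrogen, joined to C1 by a single bond and to C5 by a double bond. Beyond N8, C5 bears two methyl groups. The reactant is therefore a ketone and an imine in one molecule, open-chain as drawn and with no formal charge. The step concerns the four atoms C2, C1, N8 and C5. By its class are meant the steps of two public data sets, computed anew, that share its pattern of bonds formed, broken and changed in order between the same elements.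

Now the bonds. The acetyl group changes its place along the chain: C2 is attached to C1 in the reactant and to C5 in the product. C2-C1 breaks and C2-C5 forms. C1-N8 rises to a double bond, and C5-N8 drops to a single bond. No hydrogen changes its place, and the carbonyl group of the acetyl unit stays as drawn. What is new in the product is a ketenimine unit, with C1 bearing two double bonds, and C5 is now a quaternary carbon bearing the acetyl group. At the saddle point between the two structures, C1, N8, C5 and C2 form a ring of four atoms.

On geometries from B3LYP-D3(BJ)/def2-SVP throughout: electronic energies in the gas phase, with barriers from the minimum at the reactant end of the path. From M06-2X/def2-TZVP to ωB97M-V/def2-TZVP this step's barrier goes from 83.5 kcal/mol to 85.4 kcal/mol: by +1.9 kcal/mol. Of its class 135 steps are computed alike: for them that move has a median of +0.7 kcal/mol, and eight of ten lie between -1.7 kcal/mol and +2.5 kcal/mol: this step lies inside that span. For a next step of this class computed alike: add the class's median to the barrier at M06-2X/def2-TZVP and allow for 2.4 kcal/mol: in eight of ten or more of these steps the sum lay that near the barrier at ωB97M-V/def2-TZVP. On this step itself 83.5 kcal/mol with the median added gives 84.2 kcal/mol, 1.2 kcal/mol from the 85.4 kcal/mol at ωB97M-V/def2-TZVP: within that allowance; with nothing added the two barriers lie 1.9 kcal/mol apart; this step is itself among the 135 steps counted.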